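`C#C/[CH:3]=[CH:8]/[CH:5]=[CH:4]\[CH:9]=[CH2:7]`

Notes to self on this step, reading the drawing. The reacting atoms carry a single substituent: an ethynyl group on C3, at one end of the triene. The other end, C7, is a bare methylene with its two hydrogens. The four atoms between them, C8, C5, C4 and C9, each carry one hydrogen and nothing else. The reaction as drawn: `C#C/[CH:3]=[CH:8]/[CH:5]=[CH:4]\[CH:9]=[CH2:7]>>C#C[C@H:3]1[CH:8]=[CH:5][CH:4]=[CH:9][CH2:7]1`.

The step drawn here, read from left to right, is a 6 pi electrocyclic ring closure.

Left side: an open carbon chain with three conjugated double bonds in a row, C3-C8, C5-C4 and C9-C7, and the triple bond hanging off C3. The middle double bond, C5-C4, is drawn cis, with C8 and C9 on the same side of it. C3-C8 is drawn trans, with the ethynyl group and C5 on opposite sides.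

Right side: a cyclohexadiene that still has the ethynyl group on it. The ring has six carbons. C3 is now a stereocentre, drawn as one configuration, and is bonded to C8, C7, the ethynyl group and one hydrogen. C7 is a methylene bonded to C3 and C9.

Going through the bonds: C3-C7 forms, and this new bond is what closes the ring. Nothing breaks outright. C3-C8 drops to a single bond. C5-C4 drops to a single bond. C9-C7 drops to a single bond. C8-C5 rises to a double bond, and C4-C9 rises to a double bond. Three double bonds in the chain become two double bonds in the ring plus one new sigma bond. No hydrogen moves: every hydrogen stays on the carbon it started on. The triple bond stands unchanged in both drawings, and so does its link to C3.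

How far has C3-C7 come at the saddle point, and where does that stand among steps of the same kind?

A bond's progress is the share made of its change in Wiberg bond order from end to end of the path; the energies, electronic, in the gas phase, at B3LYP-D3(BJ)/def2-SVP, count from the minimum at the reactant end of the path. 20.1 kcal/mol is the barrier, -18.6 kcal/mol the reaction energy. The saddle point in numbers: C3-C7 2.26 Å (bond order 0.41). 41%: so far the forming bond has come at the saddle point; over 174 steps of the class, computed alike, the median is 40%, and the middle eight tenths run from 37% to 41%: this step lies at the upper edge of that span, within a point of its end. Of these steps the half with a reaction energy of -22.7 kcal/mol or under has its saddle points at a median of 41%, the other half at 39%: 2 points apart, the more downhill half the further along, but step by step the tie is weak (a correlation of -0.45 between reaction energy and progress; short of -0.50): in this class the two halves do not part clearly; this step is of the less downhill half. Over 87 classes computed alike the classes' saddle points lie at a median of 27% in the most downhill third of the classes, by their median reaction energies (-107.9 kcal/mol to -31.5 kcal/mol), of 39% in the middle third and of 51% in the third at the uphill end (-9.5 kcal/mol to +39.7 kcal/mol); this step's class, at -22.7 kcal/mol, stands in the middle third; for related steps textbooks know this direction, the more downhill the earlier the saddle point, as the Hammond postulate; inside this step's own class, as said, the halves do not show it. On a next step of this step's class allow for 3 points to either side of the class's median: eight of ten or more of its steps lie within that.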